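`COC(=O)[C:4]1=[CH:7][CH:8]=[CH:9]C1.C[N:5]=[CH2:6]`

Two bonds have to be made here, C9-C6 and C4-N5, and no bond is broken outright. The partners are the diene `COC(=O)[C:4]1=[CH:7][CH:8]=[CH:9]C1` and the imine `C[N:5]=[CH2:6]`. In the diene, C4 carries the methyl ester group and sits at one end of the four-carbon chain C4, C7, C8, C9, all inside a five-membered ring; C9 is the other end. In the imine, N5 carries a methyl group and C6 is a plain methylene end. The carbon end of the imine goes to C9 and the nitrogen goes to the ester-bearing C4.

The remaining changes can be read from the drawings. C9-C8 drops to a single bond, and C7-C4 drops to a single bond as well. C8-C7 rises to a double bond. C6-N5 drops to a single bond. What comes out is the bridged amine `COC(=O)[C@]12C=C[C@H](CN1C)C2`, with the ester group on the bridgehead next to nitrogen.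

At the saddle point the reacting atoms form a ring of six, the diene is s-cis, and the approach is endo. That saddle point and the minima on both sides of it were optimised at B3LYP-D3(BJ)/def2-SVP; every other level below is a single point on those geometries.

How high is the climb, and what does the ring closure give back? A word on conventions comes before any value: energies are given in electronic energy at B3LYP-D3(BJ)/def2-SVP in the gas phase, unless something else is named, and a barrier is counted from the separated molecules. For the approach of the two partners the optimisation level yields a 15.7 kcal/mol barrier in electronic energy above the separated molecules at B3LYP-D3(BJ)/def2-SVP in the gas phase. The bicyclic product then lies at a -13.5 kcal/mol reaction energy in electronic energy between the separate, relaxed molecules of the two sides at B3LYP-D3(BJ)/def2-SVP in the gas phase.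

What does the number become when only the basis set is exchanged? With the other small basis set, going from B3LYP-D3(BJ)/def2-SVP to B3LYP-D3(BJ)/6-31G(d)//B3LYP-D3(BJ)/def2-SVP, in electronic energy in the gas phase, moves the barrier, counted from the separated molecules, by 0.1 kcal/mol, which counts as about the same. The product side at that level comes out as a -12.3 kcal/mol reaction energy in electronic energy between the separate, relaxed molecules of the two sides at B3LYP-D3(BJ)/6-31G(d)//B3LYP-D3(BJ)/def2-SVP in the gas phase.

Next the functional is exchanged while that small basis set is kept: going from B3LYP-D3(BJ)/def2-SVP to M06-2X/6-31G(d)//B3LYP-D3(BJ)/def2-SVP, in electronic energy in the gas phase, moves the barrier, counted from the separated molecules, by 0.9 kcal/mol, which counts as about the same. The matching value for the product is a -19.1 kcal/mol reaction energy in electronic energy between the separate, relaxed molecules of the two sides at M06-2X/6-31G(d)//B3LYP-D3(BJ)/def2-SVP in the gas phase.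

And with the triple-zeta basis set? There, going from B3LYP-D3(BJ)/def2-SVP to M06-2X/def2-TZVP//B3LYP-D3(BJ)/def2-SVP, in electronic energy in the gas phase, raises the barrier, counted from the separated molecules, by 4.7 kcal/mol. For the closure itself this single point has a -13.9 kcal/mol reaction energy in electronic energy between the separate, relaxed molecules of the two sides at M06-2X/def2-TZVP//B3LYP-D3(BJ)/def2-SVP in the gas phase.

One level remains, and for it going from B3LYP-D3(BJ)/def2-SVP to ωB97X-D/6-311+G(d,p)//B3LYP-D3(BJ)/def2-SVP, in electronic energy in the gas phase, raises the barrier, counted from the separated molecules, by 5.1 kcal/mol. Its product value is a -15.5 kcal/mol reaction energy in electronic energy between the separate, relaxed molecules of the two sides at ωB97X-D/6-311+G(d,p)//B3LYP-D3(BJ)/def2-SVP in the gas phase.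

Anyone quoting a barrier for this cycloaddition has to name the level along with it: on the geometries optimised at B3LYP-D3(BJ)/def2-SVP, the saddle point's and those of the minima on both sides, the barrier in electronic energy above the separated molecules in the gas phase comes to 15.7 kcal/mol at B3LYP-D3(BJ)/def2-SVP, 15.6 kcal/mol at B3LYP-D3(BJ)/6-31G(d), 16.6 kcal/mol at M06-2X/6-31G(d), 20.4 kcal/mol at M06-2X/def2-TZVP and 20.8 kcal/mol at ωB97X-D/6-311+G(d,p).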